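Notes to self on the imide ring closure. The forecaster could see the two drawn structures, the list of bonds that change, the level and the medium; it could see no number from the calculation. The reaction is `N([CH:2]=[O:7])[C:3](=[O:1])[CH3:5]>>N1[C@@H:2]([OH:7])[O:1][C:3]1=[CH2:5]`. Reading the drawing: `[CH3:5][C:3](=[O:1])N[CH:2]=[O:7]` carries an acetyl group and a formyl group on one nitrogen. A methyl hydrogen, H5, moves from C5 to the formyl oxygen O7, so C5-H5 breaks and O7-H5 forms. The acetyl oxygen O1 attacks the formyl carbon, so O1-C2 forms. That closes a four-membered ring made of the nitrogen, C2, O1 and C3 in `[CH2:5]=[C:3]1N[C@@H:2]([OH:7])[O:1]1`, with a methylene group outside the ring on C3 and a hydroxyl group on C2. The reacting atoms themselves make a loop of six atoms at the saddle point.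

Now the reasoning from the structures alone. The forecaster reasoned that the product gives up the stabilisation of both amide carbonyl groups and has to build a small ring with an exocyclic double bond. It reasoned that a solid carbon-hydrogen bond on a plain methyl group is traded for an oxygen-hydrogen bond in an awkward setting. The reaction was therefore expected to cost a lot of energy, and the transition state was expected to look like the product. The forecaster pictured C5-H5 stretched by then, and it pictured O1-C2 pulled in from a nonbonded separation. The forecaster argued that the methyl hydrogen is not acidic (a mistake, as it is α to a carbonyl group and weakly acidic), so the hydrogen transfer should make up a large part of the barrier. Bringing O1 over C2 while H5 travels round the loop should add to the cost.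

On to geometry. At the start the calculation gives a C5-H5 distance of 1.10 Å at the reactant end of the path. The saddle point it finds has 1.08 Å for O7-H5 and 2.16 Å for O1-C2 and 1.91 Å for C5-H5 at the transition state. For reference, the closed ring shows an O1-C2 distance of 1.45 Å at the product end of the path.

How far has each bond come? A convention is needed here: by bond order is meant the Wiberg bond order in the IAO basis, by charge the IAO charge, at B3LYP-D3(BJ)/def2-SVP. By that count, C5-H5 has covered 81% of the way to its product bond order at the transition state, and O1-C2 has covered 30% of the way to its product bond order. For the new bond to hydrogen, O7-H5 has covered 74% of the way to its product bond order. As for the sequence, along the path C5-H5 changes before O1-C2, and the path runs in one stage.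

Then the energies, with their convention: barriers are counted from the minimum at the reactant end of the path; unless something else is named they are given in electronic energy, in the gas phase, at ωB97M-V/def2-TZVP//B3LYP-D3(BJ)/def2-SVP. The calculation gives a barrier of 91.4 kcal/mol in electronic energy above the minimum at the reactant end of the path at ωB97M-V/def2-TZVP//B3LYP-D3(BJ)/def2-SVP in the gas phase. For the overall change it gives a reaction energy of 45.7 kcal/mol in electronic energy between the minima at the two ends of the path at ωB97M-V/def2-TZVP//B3LYP-D3(BJ)/def2-SVP in the gas phase.

Verdicts, item by item. On the height: the blind forecast of 63.0 kcal/mol for the barrier in electronic energy above the minimum at the reactant end of the path at ωB97M-V/def2-TZVP//B3LYP-D3(BJ)/def2-SVP in the gas phase came out 28.4 kcal/mol too low. On the ring-closing distance: the blind forecast of 1.82 Å for O1-C2 at the transition state came out 0.34 Å too short. On the bond to the departing hydrogen: the forecast of 1.40 Å for C5-H5 came out 0.51 Å too short. On the place of the saddle point: the blind forecast that the transition state would be late holds: this is a late transition state.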